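How high is the barrier this molecule has to cross? Start with the drawing: `[CH2:6]1[CH2:1][C:8]([CH3:4])([NH:5]c2ccc(NC(=O)c3c(O)ccc(Cl)c3)c(c2)Cl)[CH2:7][CH2:3][CH2:2]1`. OrbMol v2 (a neural network potential) gave the structures and energies. Now read what you see. An amide joins two benzene rings. The ring on the carbonyl side carries a hydroxyl group and a chlorine. The ring on the nitrogen side carries a chlorine and, opposite the amide nitrogen, the amine N5. From N5 you step onto C8, a carbon of a saturated ring, and you can walk that ring atom by atom: C8-C7-C3-C2-C6-C1 and back to C8. The motion is a cyclohexane ring leaving its chair. Every ring atom apart from C8 is a methylene group, and C8 holds both substituents, the methyl group C4 and the amine N5, which links the ring to all the aromatic atoms.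

The drawing leaves you some questions. Which way do the groups on C8 point at the start? The chair is the one in which C4 on C8 is axial and N5 on C8 is equatorial. Does an axial methyl group settle which chair is the lower? A chair with an axial group need not be the lower of the ring's two chairs. Where does the ring travel? A chair lies at the start and a twist-boat at the end. Keep in mind where the numbers come from. The potential approximates ωB97M-V in def2-TZVPD. How deep is the pucker along the path? In the chair the ring's puckering amplitude is 0.56 Å, at the transition state 0.59 Å, in the twist-boat 0.76 Å.

Now for the energies. The zero is the starting form, in gas-phase electronic energy. Here is the answer to the opening question: reaching the saddle point costs the ring a barrier of 10.2 kcal/mol. The barrier is that of a single initial conformer. How does the final form compare with the start? Counted from the start, the final form is 6.4 kcal/mol higher. The twist-boat sits behind a barrier of 3.8 kcal/mol for the way back. The other chair lies beyond this step and was not computed.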